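Question: which bonds have to be made and broken in `N#Cc1cccc([C:8]#[C:4][CH2:1][O:6][CH:2]=[CH2:5])c1>>N#Cc1cccc([C:8]([CH2:5][CH:2]=[O:6])=[C:4]=[CH2:1])c1`, and what barrier does the step carry?

The step drawn here, read from left to right, is a propargyl Claisen-type [3,3]-sigmatropic rearrangement to an allene.

C5-C8 is the one bond to be made, and O6-C1 is the one bond to be broken. The reactant is an ether whose oxygen, O6, joins two carbon arms. One arm is a vinyl group: C2 bears one hydrogen and is double-bonded to C5, a terminal methylene end with two hydrogens. The other arm is a propargyl group: C1 is a methylene carbon with two hydrogens, bonded to O6 and to C4, and C4 is triple-bonded to C8. C8 bears a benzene ring, and that ring carries a cyano group meta to C8. The ring and the cyano group take part in none of the bond changes. Read along the chain, the reacting atoms are C8, C4, C1, O6, C2 and C5, in that sequence, with C5 and C8 at the two ends, so the new bond links the two ends of the chain. At the saddle point these six atoms form a ring. Four further bonds change their order as drawn. C2-O6 rises to a double bond, and C5-C2 drops to a single bond. C1-C4 rises to a double bond, and C4-C8 drops to a double bond. The product has two new groups: an aldehyde at C2, which keeps its one hydrogen, and a terminal allene with C4 at its centre. C1 keeps its two hydrogens as the allene's methylene end, and C5 is now a methylene carbon between C2 and C8, which holds the benzene ring.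

On geometries from B3LYP-D3(BJ)/def2-SVP throughout: electronic energies in the gas phase, with barriers from the reactant at its lowest located minimum. At B3LYP-D3(BJ)/def2-SVP this step's barrier is 29.5 kcal/mol, at B3LYP-D3(BJ)/def2-TZVP 28.2 kcal/mol: a move by -1.3 kcal/mol. For that change the class's median is -1.1 kcal/mol over 177 steps computed alike; eight of ten lie between -1.8 kcal/mol and +0.1 kcal/mol; this step lies inside that span. What to allow for on a next step of this class computed alike: 1.2 kcal/mol around the barrier at B3LYP-D3(BJ)/def2-SVP with the class's median added, as in eight of ten or more of these steps. For this step too the sum came within the allowance: 28.4 kcal/mol, 0.2 kcal/mol from its barrier at B3LYP-D3(BJ)/def2-TZVP; with nothing added the two barriers lie 1.3 kcal/mol apart; this step is itself among the 177 steps counted.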